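The question: for the step `CC(=O)/[CH:1]=[CH:4]/[CH2:8][SiH3:3]>>CC(=O)[C@H:1]([CH:4]=[CH2:8])[SiH3:3]`, how high is the barrier for making Si3-C1 and breaking Si3-C8, where does that step stand among the steps of its class, and what allowance goes with a next one?

Si3-C1 has to be made and Si3-C8 has to be broken. The step drawn here, read from left to right, is a 1,3-silyl shift of an allylsilane.

The reactant is an open chain of five carbons with silicon at one end. From the methyl end, the chain runs through the ketone carbonyl carbon to C1, C4 and C8 in turn, and C8 carries the silyl group, Si3 with its three hydrogens. C1 and C4 are joined by a double bond, drawn E. C1 bears one hydrogen and the acetyl group, C4 bears one hydrogen, and C8 bears two hydrogens. Neither molecule contains a ring, and the two are isomers.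

Silicon starts on C8 and ends on C1, the far end of the three-carbon unit C1, C4, C8. Alongside the two bonds named above, C8-C4 rises to a double bond and C4-C1 drops to a single bond.

New in the product are the Si3-C1 bond and a vinyl group, C4 and C8, with a methylene end at C8. C1 now bears a hydrogen, the acetyl group, the silyl group and the vinyl group. These are four different groups, and C1 is a stereocentre, drawn as one configuration. The acetyl group stands on C1 in both structures, with its carbon-oxygen double bond drawn on each side.

Electronic energies in the gas phase, barriers from the reactant at its lowest located minimum; both levels on geometries from B3LYP-D3(BJ)/def2-SVP. At B3LYP/def2-SVP this step's barrier is 44.8 kcal/mol, at B3LYP-D3(BJ)/def2-SVP 43.0 kcal/mol: a move by -1.8 kcal/mol. In its class, 34 steps computed alike, the same change comes to -1.9 kcal/mol in the median and to between -2.8 kcal/mol and -0.3 kcal/mol in eight of ten: this step lies inside that span. What to allow for on a next step of this class computed alike: 1.6 kcal/mol around the barrier at B3LYP/def2-SVP with the class's median added, as in eight of ten or more of these steps. For this step too the sum came within the allowance: 42.9 kcal/mol, 0.1 kcal/mol from its barrier at B3LYP-D3(BJ)/def2-SVP.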